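Two methyl groups and one trifluoroacetyl group sit on the nitrogen chain of `C/[N:1]=[N+:9](\C)[N-:3]C(=O)C(F)(F)F`: one methyl group on N1, the other on N9, and the trifluoroacetyl group on N3, bonded there through its carbonyl carbon. The alkyne `FC(F)[C:2]#[CH:6]` carries a difluoromethyl group on C2 and a hydrogen on C6. The two are drawn as giving `C[N:1]1[N:9](C)[N:3](C(=O)C(F)(F)F)[C:2](C(F)F)=[CH:6]1`.

As drawn, from left to right, this step is a 1,3-dipolar cycloaddition of an azimine to an alkyne.

What does the chain of three nitrogens look like as drawn? N1 and N9 share a double bond, N9 carries the formal positive charge, and N3 carries the formal negative charge. N1 and N3 are the two ends of the chain, and N9 stands between them.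

What does the alkyne offer? C2 and C6 share a triple bond. C6 is the terminal carbon, and C2 is the internal one, joined to the carbon of the difluoromethyl group.

Which end of the chain meets which alkyne carbon? N1, with its methyl group, is joined to C6, the carbon with the hydrogen. N3, with its trifluoroacetyl group, is joined to C2, the carbon with the difluoromethyl group. Two bonds form, N1-C6 and N3-C2. Neither molecule loses an atom, and no bond breaks. At the saddle point, the reacting atoms form a ring of five atoms.

What becomes of the multiple bonds? N1-N9 drops to a single bond, and C6-C2 drops to a double bond. N9-N3 is drawn as a single bond on both sides.

What is new in the product? It holds a neutral ring of five atoms, closed by the two new bonds, and the formal charges on N9 and N3 are gone.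

Counted from the separated molecules; in this class two molecules meet at the saddle point; all at B3LYP-D3(BJ)/def2-SVP in the gas phase, the geometries and harmonic frequencies too. Vibrations keep half a quantum each even at absolute zero: the zero-point energy; its change on the way to the saddle point goes into the barrier. A correction of +0.9 kcal/mol leads from 2.2 kcal/mol in electronic energy to 3.1 kcal/mol with zero-point energy. Over 338 counted reactions of the class: a median of +1.0 kcal/mol, +0.7 kcal/mol to +1.3 kcal/mol for four in five. What to try on a further reaction of the class: add 1.0 kcal/mol, allow a margin of 0.3 kcal/mol; at least four cases in five stayed inside that. Here: 2.2 kcal/mol plus 1.0 kcal/mol makes 3.2 kcal/mol, against 3.1 kcal/mol computed: 0.1 kcal/mol apart, inside the margin.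

How often such an estimate holds was counted on some computed cases of the class; for further cases it may hold less often.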